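Start with what the drawing shows. The reactant `Cc1c(O)[o+][c-:9][n:6]1[CH:4]=O` is a five-membered ring holding one oxygen and one nitrogen. N6 carries a formyl group, whose carbon is C4. Next to N6 in the ring stands C9, drawn with a negative formal charge and no substituent; its other ring neighbour is the oxygen drawn with the positive formal charge. The remaining two ring carbons carry a hydroxyl group and a methyl group, and neither of them is a reacting atom.

In the product `Cc1c(O)o[c:9]([CH:4]=O)[n:6]1` the formyl group stands on C9, N6 has no substituent outside the ring, and the formal charges are gone. The ring itself, the methyl group and the hydroxyl group are drawn as they were. So the formyl carbon moves over from the nitrogen to the neighbouring carbon. Only two bonds are involved: C9-C4 forms and C4-N6 breaks. C9 and N6 are already bonded to each other, so at the transition state the reacting atoms C4, N6 and C9 form a ring of three atoms.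

For somebody who wants to know what such a shift of an acyl group costs, three things are open. Does the formyl carbon let go of the nitrogen and then attach to carbon, or do the two changes share one motion? Where on the path does the transition state lie? And how high is the barrier?

Two conventions are needed for walking the path. On the energies: unless something else is named, an energy here is an electronic energy at B3LYP-D3(BJ)/def2-SVP in the gas phase, and a barrier is counted from the minimum at the reactant end of the path. On the bonding measures: the bond orders are of Wiberg's kind, in the IAO basis and the charges are IAO charges.

The place to begin is the reactant end of the stretch, with an eye on the distance between the formyl carbon and C9 and on the bond that holds the formyl group to the nitrogen. 1% into the stretch of the path in which the bonds change, the electronic energy at B3LYP-D3(BJ)/def2-SVP in the gas phase stands at 12.7 kcal/mol above the minimum at the reactant end of the path; C9-C4 is 2.27 Å long (bond order 0.06), C4-N6 is 1.44 Å long (0.97).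

The next thing to look at is the top of the profile, again with the same two contacts of C4, one to each ring atom. 44% into that stretch the energy stands at 32.7 kcal/mol; C9-C4 is 1.80 Å long (bond order 0.52), C4-N6 is 1.65 Å long (0.60). That point is the saddle point itself: the transition state lies at 44% of the stretch of the path in which the bonds change.

Now the question of sequence can be put to the whole path and to both bonds at C4. The calculation finds that along the path C9-C4 and C4-N6 change together.

What remains is the height of the climb, the number a chemist planning with this kind of acyl shift asks for. The path itself has a barrier in electronic energy above the minimum at the reactant end of the path at B3LYP-D3(BJ)/def2-SVP in the gas phase that comes to 32.7 kcal/mol. A single-point energy on the same geometries yields a barrier in electronic energy above the minimum at the reactant end of the path at ωB97M-V/def2-TZVP//B3LYP-D3(BJ)/def2-SVP in the gas phase that comes to 32.3 kcal/mol.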